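The bonds at stake can be read off `C[N:6]=[CH2:8].C[C:1](C)=[CH:7]O>>C[N:6]1[CH2:8][C:1](C)(C)[CH:7]1O`: C8-C1 is a new bond, N6-C7 is a new bond, C1-C7 drops to a single bond and C8-N6 drops to a single bond. No bond is lost outright: each of the two old double bonds keeps a single bond. C1 carries two methyl groups, C7 the hydroxyl group and N6 one methyl group, and C8 is a methylene end.

What has to be known about the path between these structures? The calculation has one saddle point for this step, and at it the reacting atoms C8, C1, C7 and N6 form a ring of four atoms. That saddle point and the minima on both sides were optimised at B3LYP-D3(BJ)/def2-SVP in the gas phase. The energies at B3LYP/def2-SVP and ωB97M-V/def2-TZVP are single points on those geometries.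

A sceptic has three questions here. How high is the barrier at the geometry's own level? What does the dispersion term contribute to it? How far does the barrier differ at the other two levels? Each answer needs a stated reference: the level is B3LYP-D3(BJ)/def2-SVP in the gas phase and the energies are given in electronic energy, unless something else is named; a barrier is counted from the separated molecules.

Start with the dispersion term: at B3LYP-D3(BJ)/def2-SVP, in electronic energy, the D3(BJ) dispersion term lowers the barrier, counted from the separated molecules, by 6.6 kcal/mol. Next comes the change of functional and basis set at once: in electronic energy in the gas phase, the change from B3LYP-D3(BJ)/def2-SVP to ωB97M-V/def2-TZVP//B3LYP-D3(BJ)/def2-SVP raises the barrier, counted from the separated molecules, by 2.3 kcal/mol.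

Those are shifts, and a shift alone leaves the height of the saddle point open. What are the barriers themselves, level by level? On the geometries optimised at B3LYP-D3(BJ)/def2-SVP, the saddle point's and those of the minima on both sides, the barrier in electronic energy above the separated molecules in the gas phase comes to 55.0 kcal/mol at B3LYP-D3(BJ)/def2-SVP, 61.6 kcal/mol at B3LYP/def2-SVP and 57.3 kcal/mol at ωB97M-V/def2-TZVP.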